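In `C[C@@]1(C(F)(F)F)C[C@@H:2]2[N:5]=[N:9][C@@:6]1(C)[N:4]=[N:8]2>>C[C@@]1(C(F)(F)F)C[CH:2]=[N:5][N:9]=[C:6]1C.[N:8]#[N:4]`, the bonds at stake are C6-N4 and N8-C2: both break, N4 and N8 leave as dinitrogen, and N4-N8 rises to a triple bond, while no bond has to be made between atoms that were apart. The reactant is one molecule in which C2 and C6 are linked three ways. One link is the pair N5 and N9, doubly bonded to each other, with N5 on C2 and N9 on C6. The second is the pair N4 and N8, also doubly bonded, with N4 on C6 and N8 on C2. The third runs through two carbons: a methylene group on C2 and, on C6, a quaternary carbon that bears a methyl group and a trifluoromethyl group. C6 itself bears a methyl group, and C2 a hydrogen. In the remaining link, C6-N9 and C2-N5 each rise to a double bond and N5-N9 drops to a single bond. C2 now bears its hydrogen and the methylene group besides N5, and C6 its methyl group and the quaternary carbon besides N9. The organic product is a six-membered ring with two adjacent nitrogen atoms. A card (a summary in numbers, counted over reactions of one class) of this reaction's class rests on 49 reactions that we have computed ourselves; each is, as drawn, a retro-Diels-Alder loss of dinitrogen from the bridged adduct of an azine and an alkene or allene; they all start from the adduct of 3-methyl-1,2,4,5-tetrazine, pyridazine or a 1,2,4-triazine, and a monosubstituted alkene, an (E)-1,2-disubstituted alkene, a 1,1-disubstituted or trisubstituted alkene, or a cyclopropene; their size: 14 to 17 non-hydrogen atoms in all. At ωB97M-V/def2-TZVP//B3LYP-D3(BJ)/def2-SVP in the gas phase, all energies are electronic; a barrier counts from the minimum at the reactant end of the path. From 9.3 kcal/mol to 12.3 kcal/mol run the middle eight tenths of the card's barriers; the median of all is 11.2 kcal/mol. The card checks itself: one member is left out and estimated by the median of the rest, and so each in turn; the mean miss is 1.3 kcal/mol, and for 88% of the members the estimate comes within two kcal/mol. The card's estimate for this reaction, made without it, comes to 10.9 kcal/mol. This reaction's barrier from the calculation itself is 12.0 kcal/mol. Of the card's barriers eight in ten fill a range, and this one lies inside it. The estimate stands 1.1 kcal/mol too low, which is about as large as the 1.3 kcal/mol that the card errs by on the mean. The two breaking bonds go by length on the card: the shorter of each reaction with the shorter ones, the longer with the longer; at the saddle point, the shorter breaking bond (N8-C2 here) measures 1.77 Å to 1.82 Å in eight of ten of the card's reactions, 1.80 Å by the card's estimate and 1.78 Å in the calculation; the longer breaking bond (C6-N4 here) measures 1.81 Å to 1.86 Å in eight of ten of the card's reactions, 1.83 Å by the card's estimate and 1.84 Å in the calculation.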